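`c1(ccc([CH:3](c2ccc(cc2)F)[CH:7]2[CH2:1][CH2:4][N:9]([C:5](=[O:8])Nc3ccc(Cl)c(c3)C(F)(F)F)[CH2:2][CH2:6]2)cc1)F`

On C7 of a piperidine ring sits C3, a methine carbon carrying a pair of fluorophenyl rings. On N9 of the same ring sits C5, the carbonyl carbon of a urea, whose far nitrogen carries a phenyl ring with chlorine and trifluoromethyl substituents. The whole molecule is `c1(ccc([CH:3](c2ccc(cc2)F)[CH:7]2[CH2:1][CH2:4][N:9]([C:5](=[O:8])Nc3ccc(Cl)c(c3)C(F)(F)F)[CH2:2][CH2:6]2)cc1)F`. The motion is a piperidine ring moving out of its chair. The atoms in motion are those of the chain C2-C6-C7-C1-C4-N9, which the bond from N9 to C2 closes into the ring. C7 and N9 stand opposite each other, and each carries its group along as the ring folds. Both geometries and energies were obtained with OrbMol v2, a neural network potential. The drawing leaves several things open. Which chair is the starting form, given the group on C7? What shape does the ring reach at the end of the step? Does the geometry at N9 change on the way? Does the urea stay aligned with the ring nitrogen about C5-N9? How far does the ring pucker change? And what does the step cost in energy? The chair is the one in which C3 on C7 is equatorial. A chair lies at the start and a twist-boat at the end. The potential aims to copy ωB97M-V in def2-TZVPD. In the chair the angle sum at N9 is about 355°, at the top 360°, in the twist-boat about 360°. The departure from flat about C5-N9 is about 5° at the top. In the chair the total pucker of the ring is 0.55 Å, at the top 0.61 Å, in the twist-boat 0.75 Å. Counting starts at the starting form, with gas-phase electronic energy. The ring crosses a barrier of 5.3 kcal/mol at the top. The path was followed from one starting conformer. Counted from the start, the final form is 2.7 kcal/mol higher. The twist-boat then holds the ring behind a barrier of 2.6 kcal/mol for the way back. The other chair lies beyond this step and was left out.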